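`CC(=O)[N-:3][N+:7](C)=[CH2:2].CO/[CH:9]=[CH:5]/C`

When C2-C5 and N3-C9 have to be made in `CC(=O)[N-:3][N+:7](C)=[CH2:2].CO/[CH:9]=[CH:5]/C>>CO[C@H:9]1[N:3](C(C)=O)[N:7](C)[CH2:2][C@@H:5]1C`, what is lost, and what does each side of the step look like?

As drawn, from left to right, this step is a 1,3-dipolar cycloaddition of an azomethine imine to an alkene. C2-C5 and N3-C9 are the two bonds to make, and both are single bonds in the product. Nothing breaks outright in the drawing: C2-N7 drops to a single bond, and C5-C9 drops to a single bond.

Look at the left-hand molecule. N3 carries the formal negative charge and bears an acetyl group, N7 carries the formal positive charge and bears a methyl group, and C2 is a methylene end, double-bonded to N7. The other reactant is the alkene, with a methoxy group on C9 and a methyl group on C5, and these two groups stand trans across the double bond as drawn.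

The product is a neutral five-membered ring holding two neighbouring nitrogens. Its ring runs C9, N3, N7, C2, C5 and back to C9. The formal charges on N3 and N7 are gone. C9 and C5 are stereocentres in the product, with their configurations as drawn.

A reaction energy is the difference between the separate, relaxed molecules of the two sides; all energies are electronic energies in the gas phase; the geometries come from B3LYP-D3(BJ)/def2-SVP and stay the same at both levels. The reaction energy of this step is -40.4 kcal/mol at B3LYP/def2-SVP, -49.4 kcal/mol at B3LYP-D3(BJ)/def2-SVP: a shift of -9.0 kcal/mol. In this class, with 238 steps counted, the shift has its median at -8.8 kcal/mol; -10.7 kcal/mol to -7.3 kcal/mol holds eight of ten; among those counted, this step lies inside that span. Given a further step of the class, the estimate of the reaction energy at B3LYP-D3(BJ)/def2-SVP is the value at B3LYP/def2-SVP less 8.8 kcal/mol, usually to within 1.9 kcal/mol, that span's farthest reach from its median; it is the shift's spread that the margin measures: how near either level comes to the true value is another matter. For this step the rule yields -40.4 kcal/mol less 8.8 kcal/mol, that is -49.2 kcal/mol; at B3LYP-D3(BJ)/def2-SVP the calculation gives -49.4 kcal/mol; the difference, 0.2 kcal/mol, is inside the margin.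

How often such an estimate holds was counted on some computed cases of the class; for further cases it may hold less often.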